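The ring of atoms in which the bonds change belongs to the saddle point of the reaction `C/[C:6](=[CH:5]\N)[C@H:7](C)[C:8](=O)O>>C[C@@:6]1([C:8](=O)O)[C@@H:5](N)[C@@H:7]1C`: four atoms, C5, C6, C8 and C7, stand in it. In this step two carbon-carbon bonds form, a carbon-carbon bond breaks and a carbon-carbon double bond becomes a single bond; the steps of its class, steps that start from one molecule, taken from a public data set and computed anew, all share this pattern of bonds between the same elements. For the class it counts which bonds change and which of them share an atom, nothing else in the molecule; no member has more than 10 non-hydrogen atoms. The reactant is an open-chain carboxylic acid with one carbon-carbon double bond, C6-C5. C5 bears an amino group and one hydrogen, and C6 bears a methyl group. C6 is also bonded to C7, a stereocentre that carries one hydrogen, a methyl group and the carboxyl carbon C8. C8 bears a carbonyl oxygen and a hydroxyl group. Along the chain the reacting atoms stand in the sequence C5, C6, C7, C8. In the step, C7-C5 forms, C8-C6 forms, C7-C8 breaks and C6-C5 drops to a single bond. The product holds a new three-membered carbon ring of C5, C6 and C7, and all three ring atoms are stereocentres as drawn. C6 now bears the carboxylic acid group and a methyl group, C5 the amino group and one hydrogen, and C7 a methyl group and one hydrogen. B3LYP-D3(BJ)/def2-SVP, gas phase, for energies, geometries and harmonic frequencies alike; in this class one molecule passes through the saddle point, and both barriers count from the minimum at the reactant end of the path. The energy that vibrations keep at absolute zero, the zero-point energy, differs between starting point and saddle point: that difference is added to the electronic barrier. This step's barrier goes from 78.6 kcal/mol in electronic energy to 75.9 kcal/mol with zero-point energy: by -2.7 kcal/mol. 257 steps of the class are counted: their median correction is -2.0 kcal/mol, and four of five run from -3.1 kcal/mol to -1.3 kcal/mol; this step's correction lies inside that range. An estimate for a further step of the class: its electronic barrier with 2.0 kcal/mol taken off, give or take 1.1 kcal/mol; at least four counted steps in five bear that out. What the median correction gives here, 76.6 kcal/mol, misses the computed 75.9 kcal/mol by 0.7 kcal/mol: inside the margin.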